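The bonds that have to be made in `CCS/[CH:9]=[CH:6]/[CH:2]=[CH2:8].O=C[CH:7]=[CH2:3]>>CCS[C@H:9]1[CH:6]=[CH:2][CH2:8][C@@H:7](C=O)[CH2:3]1` are C8-C7 and C9-C3, both between carbon atoms. The step drawn here, read from left to right, is a Diels-Alder reaction. Two molecules stand on the reactant side. One, `[CH2:8]=[CH:2]/[CH:6]=[CH:9]/SCC`, is a diene: a chain of four carbons running C9, C6, C2, C8, with double bonds at C6-C9 and C8-C2. Its C9 carries an ethylsulfanyl group through sulfur, and its C8 is a methylene end. The other, `[CH2:3]=[CH:7]C=O`, is acrolein, with a double bond at C7-C3, a formyl group on C7 and a methylene end at C3. One molecule stands on the product side, `CCS[C@H:9]1[CH:6]=[CH:2][CH2:8][C@@H:7](C=O)[CH2:3]1`, which contains a six-membered ring of carbon atoms running C9, C6, C2, C8, C7, C3. In that ring, C6-C9, C8-C2 and C7-C3 each drop to a single bond, and C2-C6 rises to a double bond. The carbons C9 and C7 each bear one hydrogen and are drawn as stereocentres with defined configuration, and both are bonded to C3. The carbons C8 and C3 are ring methylene groups, and C6 and C2 each bear one hydrogen. One set of geometries, optimised at B3LYP-D3(BJ)/def2-SVP, serves both levels; electronic energies in the gas phase are used throughout; by reaction energy is meant the difference between the separate, relaxed molecules of the two sides. For this step the calculation gives a reaction energy of -31.5 kcal/mol at B3LYP/def2-SVP and of -42.9 kcal/mol at B3LYP-D3(BJ)/def2-SVP; the shift is -11.4 kcal/mol. Within the class, over 4,069 counted steps, the median shift is -9.3 kcal/mol, with eight of ten between -11.3 kcal/mol and -7.7 kcal/mol; this step is among those counted and lies under that span. As to a further step of the class, the estimate of the reaction energy at B3LYP-D3(BJ)/def2-SVP is the value at B3LYP/def2-SVP less 9.3 kcal/mol, allowing 2.0 kcal/mol, that span's farthest reach from its median; it is the shift's spread that the margin measures: how near either level comes to the true value is another matter. For this step the rule yields -31.5 kcal/mol less 9.3 kcal/mol, that is -40.8 kcal/mol; the value computed at B3LYP-D3(BJ)/def2-SVP is -42.9 kcal/mol, a gap of 2.1 kcal/mol, outside the margin.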